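`C[C@@H:5]1[C:6](C(F)(F)F)=[CH:7][CH2:1][S:8]1(=O)=O>>C/[CH:5]=[C:6](\C(F)(F)F)[CH:7]=[CH2:1].O=[S:8]=O`

`C[C@@H:5]1[C:6](Cl)=[CH:7][CH2:1][S:8]1(=O)=O>>C/[CH:5]=[C:6](\Cl)[CH:7]=[CH2:1].O=[S:8]=O`

One class holds both reactions shown: taken from left to right as drawn, either one is a cheletropic loss of sulfur dioxide from a 3-sulfolene to a diene.

One change separates the two structures: the trifluoromethyl member has a trifluoromethyl group where the chloro member has a chlorine atom. Each left-hand side is one molecule, a five-membered ring with a methyl group on one carbon and a sulfur atom bearing two oxygens. Around the ring the atoms run C5, C6, C7, C1, S8, and the methyl group stands on C5. Each right-hand side is two molecules: an open-chain diene running C5, C6, C7, C1, and sulfur dioxide, which holds S8. In both reactions C5-S8 and C1-S8 break, and the ring is gone. No new bond links atoms that were unbonded on the left-hand side. C5-C6 rises to a double bond, C7-C1 rises to a double bond, and C6-C7 drops to a single bond. The changed group sits on C6 on both sides. On the left-hand side C6 is one end of the double bond C6-C7 and is next to C5, which holds a bond to S8. On the right-hand side C6 is one end of the double bond C5-C6 and is next to C7.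

The structures of reactants and products were optimised once, at B3LYP-D3(BJ)/def2-SVP, and their harmonic frequencies come from that level too; one definition serves both members: right-hand side less left-hand side, taken between the separate, relaxed molecules of the two sides; the four reaction energies are computed at B3LYP-D3(BJ)/def2-SVP for the gas phase; reaction energies are ranked with their signs, the more negative being the lower, and not ranked at 1.0 kcal/mol or less apart; free energy is meant at 298.15 K, with each molecule as an ideal gas at 1 atm; one molecule ends as two in both reactions: translation and rotation are gained at the cost of vibration, a gain of entropy that the free energy counts and the electronic energy does not.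

Taken in electronic energy, the reaction energy is 10.9 kcal/mol in the trifluoromethyl member's case and 6.0 kcal/mol in the chloro member's: a difference of 4.9 kcal/mol, and the chloro member lies lower.

The trifluoromethyl member has a reaction energy of -6.3 kcal/mol in free energy, the chloro member one of -10.9 kcal/mol; the chloro member's reaction energy is the lower of the two, by 4.6 kcal/mol.

Subtracting the trifluoromethyl member's reaction energy from the chloro member's gives the energy of a formal exchange: the chloro member's reaction forwards, the trifluoromethyl member's backwards.

From electronic energy to free energy, -17.2 kcal/mol is the shift of the trifluoromethyl member's reaction energy and -16.9 kcal/mol that of the chloro member's; the difference was -4.9 kcal/mol and becomes -4.6 kcal/mol: a change of 0.3 kcal/mol.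

Within the class (406 counted pairs from 286 reactions), this change of the kind of energy shifts a reaction energy by 16.4 kcal/mol and the difference within a pair by 0.5 kcal/mol, median sizes; in eight pairs out of ten the difference changes by at most 1.0 kcal/mol; ranking is possible in electronic energy for 299 pairs: in free energy the ranking comes out the same in 274, opposite in none, too close to call in 25; the pairs counted for the class include this pair.

If a pair is a new one of this class, take the difference in free energy to be its value in electronic energy: within 1.0 kcal/mol of that value eight times out of ten; of the 299 ranked pairs the ranking survives in 274; single reaction energies are shifted at least twice as much, 16.4 kcal/mol against 0.5 kcal/mol in the median; the counts compare one setting with the other and give no verdict on the harmonic treatment.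

For this pair the rule is off by 0.3 kcal/mol, a miss within the 1.0 kcal/mol that covers eight pairs in ten; the ranking is the same both times: the chloro member lies lower in electronic energy and in free energy.

How often such an estimate holds was counted on some computed cases of the class; for further cases it may hold less often.

The electronic reaction energies are better taken from ωB97M-V/def2-TZVP, which on the same geometries gives +19.5 kcal/mol for the trifluoromethyl member and +15.4 kcal/mol for the chloro member. In free energy that makes +2.3 kcal/mol for the trifluoromethyl member, which is uphill, not downhill.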